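Start with the groups at the reacting atoms in `CC(=O)[N-:1][N+:3](C)=[CH2:8].CS[C:6]#[CH:5]>>CS[C:6]1=[CH:5][N:1](C(C)=O)[N:3](C)[CH2:8]1`. The step drawn here, read from left to right, is a 1,3-dipolar cycloaddition of an azomethine imine to an alkyne. What do you find on the two nitrogens? N1 bears an acetyl group and the formal negative charge; N3 bears a methyl group and the formal positive charge, and its double bond runs to C8, a methylene end. And on the alkyne? C6 bears a methylthio group, and C5 is the terminal carbon with its one hydrogen. Which bonds must change? You can read two new bonds off the drawing: C8-C6 forms and N1-C5 forms. C8-N3 drops to a single bond, and C6-C5 drops to a double bond. What is new in the product `CS[C:6]1=[CH:5][N:1](C(C)=O)[N:3](C)[CH2:8]1`? You now have a five-membered ring of two nitrogens and three carbons, with both formal charges gone. N1 bears the acetyl group and C5, and C6 bears the methylthio group on the ring's double bond. Electronic energies in the gas phase, barriers from the separated molecules; both levels on geometries from B3LYP-D3(BJ)/def2-SVP. This step's barrier reads 4.9 kcal/mol at B3LYP-D3(BJ)/def2-SVP and 8.0 kcal/mol at B3LYP-D3(BJ)/def2-TZVP, a move by +3.1 kcal/mol. Of its class 54 steps are computed alike: for them that move has a median of +3.3 kcal/mol, and eight of ten lie between +2.9 kcal/mol and +4.3 kcal/mol: this step lies inside that span. For a next step computed alike expect the barrier at B3LYP-D3(BJ)/def2-TZVP within 1.0 kcal/mol of its barrier at B3LYP-D3(BJ)/def2-SVP plus the class's median: the sum lay that near in eight of ten or more of the steps counted. If nothing is added, this step's barrier at B3LYP-D3(BJ)/def2-SVP is 3.1 kcal/mol off the one at B3LYP-D3(BJ)/def2-TZVP; with the median added the sum reads 8.2 kcal/mol and misses by 0.2 kcal/mol: within the allowance. This step is one of the 54 steps counted.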